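Start from the drawing alone: `C1C[N+:3]([O-:8])=[CH:4]C1.C/[CH:6]=[CH:2]/C(F)(F)F>>C[C@H:6]1[C@H:4]2CCC[N:3]2[O:8][C@@H:2]1C(F)(F)F`. The forecaster mistook C4 for the more nucleophilic end of the dipole, which in a nitrone is the oxygen, and reasoned that C4 would attack C6. The step drawn here, read from left to right, is a 1,3-dipolar cycloaddition of a nitrone to an alkene. Partner A is `[O-:8][N+:3]1=[CH:4]CCC1`, which bears N3, C4 and O8, and partner B is `C/[CH:6]=[CH:2]/C(F)(F)F`, which bears C2 and C6.

What can be read off without any calculation? C4 is double-bonded to N3, and N3 carries O8 with its negative charge. C2 bears the trifluoromethyl group and C6 the methyl group. C4-C6 and O8-C2 form as new bonds, while C4-N3 and C6-C2 each drop to a single bond. The product has a new five-membered ring fused to the old one.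

What should the saddle point look like? From its mistaken premise about C4, the forecaster thought the contact between C4 and C6 would be the stronger frontier-orbital interaction. It expected C4-C6 to be the shorter forming bond at the saddle point, with O8-C2 the longer of the two. The forecaster expected O8 to close onto C2 because the trifluoromethyl group should draw electron density from that carbon, a reason that is probably mistaken, as this group tends to make the far carbon, C6, the electrophilic one. It reasoned that neither forming bond would be near its final length, and it concluded that the saddle point would sit in the central region of the path.

How high should the climb be? The forecaster judged a trans-disubstituted alkene a poorer partner than a terminal one. It thought the cyclic nitrone only modestly activated, and it expected a barrier in the middle of the range for this kind of addition.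

Is there one saddle point to measure at all? The path runs in one stage, through a saddle point with a single imaginary frequency of 400i cm-1. What separates the carbon atoms that must bond? The optimised structure has C4-C6 at 2.11 Å at the transition state. The forecast of 2.18 Å for C4-C6 was 0.07 Å too long, which counts as a hit. And the oxygen end? Here the calculation has O8-C2 at 2.05 Å. The forecast of 2.32 Å for O8-C2 was 0.27 Å too long. The guess that C4-C6 would be the shorter forming bond did not hold. For a yardstick, the computed ring carries C4-C6 at 1.54 Å at the product end of the path and O8-C2 at 1.41 Å.

How much bonding stands at those distances? Lengths cannot say, and a second measure is needed. Here the charges are IAO charges and the bond orders are of Wiberg's kind, in the IAO basis, at B3LYP-D3(BJ)/def2-SVP. The saddle point has C4-C6 with a bond order of 0.45 at the transition state and O8-C2 with a bond order of 0.38. Bonds already in place appear as C4-N3 with a bond order of 1.29, C6-C2 with a bond order of 1.43 and O8-N3 with a bond order of 1.23. The two forming bonds have made 41% of their change in bond order on average. The blind forecast that the transition state would be central holds: the saddle point is central.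

What remains is the price of reaching that geometry, and a price needs a convention. Unless something else is named, barriers are counted from the complex of the two partners and given in electronic energy, in the gas phase, at ωB97M-V/def2-TZVP//B3LYP-D3(BJ)/def2-SVP. Which partner pays the heavier bill? Here the electronic distortion energy of partner A at B3LYP-D3(BJ)/def2-SVP in the gas phase, 17.5 kcal/mol, is larger than that of partner B, 13.6 kcal/mol. Against that bill stands an electronic interaction energy of -23.7 kcal/mol between the two distorted partners at the transition state at B3LYP-D3(BJ)/def2-SVP in the gas phase. The step as a whole brings a reaction energy of -26.5 kcal/mol between the minima at the two ends of the path, in electronic energy at ωB97M-V/def2-TZVP//B3LYP-D3(BJ)/def2-SVP in the gas phase. How high is the climb? One count gives a barrier that comes to 7.5 kcal/mol above the separated molecules, in electronic energy at B3LYP-D3(BJ)/def2-SVP in the gas phase. The count still to be asked for is a barrier that comes to 16.8 kcal/mol above the complex of the two partners, in electronic energy at ωB97M-V/def2-TZVP//B3LYP-D3(BJ)/def2-SVP in the gas phase. The blind forecast of 17.5 kcal/mol for the barrier in electronic energy above the complex of the two partners at ωB97M-V/def2-TZVP//B3LYP-D3(BJ)/def2-SVP in the gas phase was 0.7 kcal/mol too high, which counts as a hit.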